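Look at the drawing with me, and start with what sits on the reacting atoms. The step in front of you is `CC(C)(c1ccc(Br)cc1)[C:7]#[CH:2].C[B:5](Cl)[Cl:9]>>CC(C)(c1ccc(Br)cc1)/[C:7](=[CH:2]/[B:5](C)Cl)[Cl:9]`. On the alkyne, C2 is the terminal carbon and carries one hydrogen, while C7 is bonded to a quaternary carbon bearing two methyl groups and a para-bromophenyl ring. On the boron compound, B5 carries a methyl group and two chlorines, and Cl9 is one of those chlorines. What must change? C2-B5 forms, C7-Cl9 forms and B5-Cl9 breaks, and the triple bond C2-C7 of the alkyne is a double bond in the product. As drawn, from left to right, this step is a haloboration of an alkyne, boron and the halogen adding to one side over four centres.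

Now some questions for you. How high is the barrier of this step? And when someone quotes "the barrier", which number do they mean? One saddle point can carry several, all correct. How far apart do they lie?

We need a convention to begin: here the level is ωB97M-V/def2-TZVP//B3LYP-D3(BJ)/def2-SVP in the gas phase, energies are told in electronic energy and a barrier is measured from the separated molecules, save where something else is named. The calculation then gives a barrier of 12.0 kcal/mol at ωB97M-V/def2-TZVP//B3LYP-D3(BJ)/def2-SVP in the gas phase, in electronic energy, above the separated molecules.

What happens as you leave the bare electronic energy? Next on the ladder stands a barrier of 12.8 kcal/mol at ωB97M-V/def2-TZVP//B3LYP-D3(BJ)/def2-SVP in the gas phase, in electronic energy with zero-point energy, above the separated molecules. Then comes a barrier of 12.3 kcal/mol at ωB97M-V/def2-TZVP//B3LYP-D3(BJ)/def2-SVP in the gas phase, in enthalpy, above the separated molecules.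

The free energy of activation is the free-energy difference between the saddle point and the separated molecules, the quantity that enters a rate constant in transition state theory.

Start with the harmonic treatment: there the step has a barrier of 26.6 kcal/mol at ωB97M-V/def2-TZVP//B3LYP-D3(BJ)/def2-SVP in the gas phase, in free energy (harmonic, 1 atm), above the separated molecules. Change the standard state and you find a barrier of 24.7 kcal/mol at ωB97M-V/def2-TZVP//B3LYP-D3(BJ)/def2-SVP in the gas phase, in free energy (harmonic, 1 M), above the separated molecules. Now the low modes: the saddle point stands at a barrier of 27.3 kcal/mol at ωB97M-V/def2-TZVP//B3LYP-D3(BJ)/def2-SVP in the gas phase, in free energy (low modes after Grimme, 1 atm), above the separated molecules. With the standard state changed as well, you reach a barrier of 25.4 kcal/mol at ωB97M-V/def2-TZVP//B3LYP-D3(BJ)/def2-SVP in the gas phase, in free energy (low modes after Grimme, 1 M), above the separated molecules.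

How does the move from electronic to free energy look at the level of the geometry? At B3LYP-D3(BJ)/def2-SVP in the gas phase, free energy (harmonic, 1 atm) in place of electronic energy raises the barrier, counted from the separated molecules, by 14.6 kcal/mol. And with the low modes treated after Grimme? At B3LYP-D3(BJ)/def2-SVP in the gas phase, free energy (low modes after Grimme, 1 atm) in place of electronic energy raises the barrier, counted from the separated molecules, by 15.3 kcal/mol.

Now hold the geometries still and swap the method. With the saddle point and the minima on both sides kept as optimised at B3LYP-D3(BJ)/def2-SVP, the barrier in electronic energy above the separated molecules in the gas phase comes to 7.3 kcal/mol at B3LYP-D3(BJ)/def2-SVP, 16.2 kcal/mol at B3LYP/6-31G(d), 6.6 kcal/mol at B3LYP-D3(BJ)/6-31G(d), 11.1 kcal/mol at M06-2X/6-31G(d) and 12.0 kcal/mol at ωB97M-V/def2-TZVP.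

What does each swap do against the geometry's own level? Going from B3LYP-D3(BJ)/def2-SVP to B3LYP/6-31G(d)//B3LYP-D3(BJ)/def2-SVP, in electronic energy in the gas phase, raises the barrier, counted from the separated molecules, by 8.9 kcal/mol. Next, going from B3LYP-D3(BJ)/def2-SVP to B3LYP-D3(BJ)/6-31G(d)//B3LYP-D3(BJ)/def2-SVP, in electronic energy in the gas phase, moves the barrier, counted from the separated molecules, by 0.7 kcal/mol: the two values count as about the same. Then, going from B3LYP-D3(BJ)/def2-SVP to M06-2X/6-31G(d)//B3LYP-D3(BJ)/def2-SVP, in electronic energy in the gas phase, raises the barrier, counted from the separated molecules, by 3.8 kcal/mol.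

And where does the step lead? The step has a reaction energy of -13.8 kcal/mol at B3LYP-D3(BJ)/def2-SVP in the gas phase, in electronic energy, between the minima at the two ends of the path. The path shows a reaction energy of -12.1 kcal/mol at ωB97M-V/def2-TZVP//B3LYP-D3(BJ)/def2-SVP in the gas phase, in electronic energy, between the minima at the two ends of the path.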